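Good, everyone, look with me at what sits on the reacting atoms in this step: `Br[C:9]#[N+:6][O-:5].c1coc([CH:4]=[S:8])n1>>Br[C:9]1=[N:6][O:5][C@@H:4](c2ncco2)[S:8]1`. Take the left-hand partner. You have a chain of three atoms, C9, N6 and O5. C9 carries a bromine and is joined to N6 by a triple bond. N6 bears the formal positive charge, and O5, on its other side, bears the formal negative charge. Now the right-hand partner. C4 is joined to S8 by a double bond, and it carries a hydrogen and a five-membered ring. That ring holds one oxygen and one nitrogen, and both of them flank the ring carbon attached to C4.

The step drawn here, read from left to right, is a 1,3-dipolar cycloaddition of a nitrile oxide to a thiocarbonyl group.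

Now compare the two sides of the arrow, and you can read off what has to happen. Two bonds form: C9-S8 and O5-C4. S8-C4 drops to a single bond, and C9-N6 drops to a double bond. On the right you see a new five-membered ring made of C9, N6, O5, C4 and S8, and the formal charges are gone. The bromine stays on C9, while the hydrogen and the other ring stay on C4.

Before we walk the path, you need two conventions. Energies are given in electronic energy at B3LYP-D3(BJ)/def2-SVP in the gas phase, unless something else is named, and a barrier is counted from the complex of the two partners. Also, by bond order is meant the Wiberg bond order in the IAO basis.

How high is the pass? The calculation gives a 4.6 kcal/mol barrier in electronic energy above the complex of the two partners at B3LYP-D3(BJ)/def2-SVP in the gas phase. Beside it stands a 6.9 kcal/mol barrier in electronic energy above the complex of the two partners at ωB97M-V/def2-TZVP//B3LYP-D3(BJ)/def2-SVP in the gas phase.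

Where on the way does the transition state lie? The transition state lies at 28% of the stretch of the path in which the bonds change.

And how far have the bond changes come there? Judged by how far the bond changes have come at the transition state, 20% on average (under 40% early, over 60% late), the transition state is early; the per cent of the stretch says where it lies on the way, which is another measure.

Do C9-S8 and O5-C4 change together, or one after the other? Along the path C9-S8 changes before O5-C4.

Keep your eye on S8 as it meets C9, and on O5 as it meets C4. 51% into the stretch of the path in which the bonds change, the electronic energy at B3LYP-D3(BJ)/def2-SVP in the gas phase stands at 0.2 kcal/mol above the complex of the two partners; C9-S8 is 2.13 Å long (bond order 0.62), O5-C4 is 2.29 Å long (0.32).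

Now stay with those same two pairs of atoms, C9 with S8 and O5 with C4, further down the path. 98% into that stretch the energy stands at -28.0 kcal/mol; C9-S8 is 1.83 Å long (bond order 0.99), O5-C4 is 1.54 Å long (0.86).

At 98% of that stretch the path is not yet at its end: the energy there lies 4.7 kcal/mol above the minimum at the product end of the path. Computed for the step is a reaction energy in electronic energy between the minima at the two ends of the path at B3LYP-D3(BJ)/def2-SVP in the gas phase that comes to -32.7 kcal/mol. For steps of this kind the more reliable ωB97M-V/def2-TZVP puts the reaction energy about 10 kcal/mol lower than B3LYP-D3(BJ)/def2-SVP does, which would make it about -43 kcal/mol for this step.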